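`C[Si:5](C)(C)[C:9](c1cccc(Cl)c1)=[O:4]`

Si5-O4 has to be made and Si5-C9 has to be broken in this step: `C[Si:5](C)(C)[C:9](c1cccc(Cl)c1)=[O:4]>>C[Si:5](C)(C)[O:4][C:9]c1cccc(Cl)c1`. As drawn, from left to right, this step is a 1,2-shift of silicon from carbon to oxygen in an acylsilane. On the left stands one neutral molecule, with a trimethylsilyl group bound through Si5 directly to the carbonyl carbon C9. C9 also carries a meta-chlorophenyl ring, and O4 is its doubly bound oxygen, a terminal atom with C9 as its sole partner. On the right stands one neutral molecule again, an isomer of the one on the left, with the same atoms joined differently. The trimethylsilyl group is now bound through Si5 to O4, and O4 has become a bridge between Si5 and C9. C9 has no new partner in place of the silicon. It is drawn with two bonds, one to O4 and one to the ring, and it carries neither a hydrogen nor a formal charge. The product is a carbene with C9 as the carbene carbon and the silyloxy group and the ring as its two substituents. Each side has one molecule, and the new bond to silicon stands at the oxygen of the old carbonyl group. C9-O4 drops to a single bond. A single level serves throughout, B3LYP-D3(BJ)/def2-SVP in the gas phase, for geometries and harmonic frequencies too; in this class one molecule becomes another; a reaction energy here is the product side's energy less the reactant side's, taken between the reactant and the product, each at its lowest located minimum; free energies are for ideal gases at 298.15 K, each species at 1 atm. This step has an electronic reaction energy of 28.2 kcal/mol; in free energy it stands at 27.0 kcal/mol: a correction of -1.2 kcal/mol. The number of molecules stays the same, so translation and nearly all rotation carry over: the entropy term alone comes to -0.4 kcal/mol; zero-point energy and thermal enthalpy make up the other -0.8 kcal/mol of the correction. Over all 14,077 computed steps in which one molecule becomes another, whatever their class, none larger than 26 non-hydrogen atoms, 0.0 kcal/mol is the median correction, and from -1.7 kcal/mol to +2.8 kcal/mol lie four in five; without a class to go by, the estimate is the electronic reaction energy itself, give or take 2.8 kcal/mol. Counting this class alone, 105 steps give a median correction of -0.8 kcal/mol, four in five between -1.5 kcal/mol and -0.1 kcal/mol; the step told here stands inside that range. The class's rule gives a further step's reaction energy in free energy as its electronic reaction energy less 0.8 kcal/mol, give or take 0.7 kcal/mol, that range's farthest reach from its median; both margins are on the correction between the two kinds of energy, neither on the level's own error. On this step the coarser rule adds nothing: 28.2 kcal/mol against 27.0 kcal/mol computed, 1.2 kcal/mol apart, inside the coarser rule's margin of 2.8 kcal/mol. By the class's median, 28.2 kcal/mol less 0.8 kcal/mol, the estimate for this step is 27.4 kcal/mol: a gap of 0.4 kcal/mol to the computed 27.0 kcal/mol, inside the class's margin of 0.7 kcal/mol; the nearer estimate is the class's.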